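Bonds first: in `FC(F)(F)[C:3](=[N+:4]=[N-:9])/[CH:2]=[N:5]/c1ccco1>>FC(F)(F)[c:3]1[n:4][n:9][n:5](-c2ccco2)[cH:2]1` we have one bond to make, N5-N9, and none to break. The new bond joins the end nitrogen of the diazo group to the imine nitrogen, the atom that carries the furan ring. Around it, the drawing starts with a double bond in N5-C2, a single bond in C2-C3 and a double bond in N4-N9. The atoms C2, C3, N4, N9 and N5 then make up the five-membered ring of the product, with the trifluoromethyl group on C3.

As drawn, from left to right, this step is a ring closure of an alpha-diazoimine to a 1,2,3-triazole.

Two things are open on the board. How high is the barrier to closing N5-N9? And how far does that number differ from level to level?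

Here is what we work with: the saddle point and the minima on both sides are optimised at B3LYP-D3(BJ)/def2-SVP, and each other level is a single point on those geometries. Here the level is B3LYP-D3(BJ)/def2-SVP in the gas phase, energies are told in electronic energy and a barrier is measured from the minimum at the reactant end of the path, save where something else is named. Starting there, the calculation gives a 7.9 kcal/mol barrier at B3LYP-D3(BJ)/def2-SVP in the gas phase, in electronic energy, above the minimum at the reactant end of the path.

Now we work through the other levels, taking the basis set first. Next to our starting value we write a 7.3 kcal/mol barrier at B3LYP-D3(BJ)/6-31G(d)//B3LYP-D3(BJ)/def2-SVP in the gas phase, in electronic energy, above the minimum at the reactant end of the path. Then comes another functional with another basis set, and we note an 8.7 kcal/mol barrier at PBE0-D3(BJ)/def2-TZVP//B3LYP-D3(BJ)/def2-SVP in the gas phase, in electronic energy, above the minimum at the reactant end of the path. Two levels with omega in their names remain. For the first of them we write down a 9.7 kcal/mol barrier at ωB97M-V/def2-TZVP//B3LYP-D3(BJ)/def2-SVP in the gas phase, in electronic energy, above the minimum at the reactant end of the path. Beside it goes a 9.1 kcal/mol barrier at ωB97X-D/def2-SVP//B3LYP-D3(BJ)/def2-SVP in the gas phase, in electronic energy, above the minimum at the reactant end of the path.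

The product end of the path gets its own column, with the levels in the same order. We open that column with a -12.7 kcal/mol reaction energy at B3LYP-D3(BJ)/def2-SVP in the gas phase, in electronic energy, between the minima at the two ends of the path. Under it goes a -13.5 kcal/mol reaction energy at B3LYP-D3(BJ)/6-31G(d)//B3LYP-D3(BJ)/def2-SVP in the gas phase, in electronic energy, between the minima at the two ends of the path. Then we enter a -17.7 kcal/mol reaction energy at PBE0-D3(BJ)/def2-TZVP//B3LYP-D3(BJ)/def2-SVP in the gas phase, in electronic energy, between the minima at the two ends of the path. Next is a -18.7 kcal/mol reaction energy at ωB97M-V/def2-TZVP//B3LYP-D3(BJ)/def2-SVP in the gas phase, in electronic energy, between the minima at the two ends of the path. The column closes with a -19.3 kcal/mol reaction energy at ωB97X-D/def2-SVP//B3LYP-D3(BJ)/def2-SVP in the gas phase, in electronic energy, between the minima at the two ends of the path.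

Back to the barriers, for the differences, in the order we used above. For the basis set, set against B3LYP-D3(BJ)/def2-SVP, B3LYP-D3(BJ)/6-31G(d)//B3LYP-D3(BJ)/def2-SVP moves the barrier, counted from the minimum at the reactant end of the path, by 0.6 kcal/mol: the two values count as about the same; both barriers are in electronic energy in the gas phase. Moving along the board, set against B3LYP-D3(BJ)/def2-SVP, PBE0-D3(BJ)/def2-TZVP//B3LYP-D3(BJ)/def2-SVP moves the barrier, counted from the minimum at the reactant end of the path, by 0.8 kcal/mol: the two values count as about the same; both barriers are in electronic energy in the gas phase. Now the omega pair. Set against B3LYP-D3(BJ)/def2-SVP, ωB97M-V/def2-TZVP//B3LYP-D3(BJ)/def2-SVP raises the barrier, counted from the minimum at the reactant end of the path, by 1.8 kcal/mol; both barriers are in electronic energy in the gas phase. And at the end of the row, set against B3LYP-D3(BJ)/def2-SVP, ωB97X-D/def2-SVP//B3LYP-D3(BJ)/def2-SVP raises the barrier, counted from the minimum at the reactant end of the path, by 1.2 kcal/mol; both barriers are in electronic energy in the gas phase.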